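Student: When `[CH2:4]=[S+:9][O-:3].C[C:7]#[C:1]c1cccc([N+](=O)[O-])c1>>C[C:7]1=[C:1](c2cccc([N+](=O)[O-])c2)[O:3][S:9][CH2:4]1` goes from left to right as drawn, which bonds have to be made and which have to be broken?

Tutor: Two bonds have to be made, C4-C7 and O3-C1, and each joins an atom of one molecule to an atom of the other. As drawn, from left to right, this step is a 1,3-dipolar cycloaddition of a sulfine (a thiocarbonyl oxide) to an alkyne. No pair of bonded atoms comes apart in the drawing; what is gone on the product side is one bond each from two multiple bonds. C4-S9 drops to a single bond, having been the double bond of the sulfine. C7-C1 drops to a double bond, having been the triple bond of the alkyne.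

Take the left side first. The sulfine is a chain of three heavy atoms: the methylene carbon C4 is doubly bonded to S9, which carries a formal positive charge and a single bond to O3, and O3 carries a formal negative charge. The alkyne has no hydrogen on either of its triple-bonded carbons. C7 bears a methyl group, and C1 bears a phenyl ring with a nitro group meta to the point of attachment.

The right side is a single molecule with a five-membered ring. Its ring atoms, in order, are C4, C7, C1, O3 and S9. S9 and O3 carry no formal charge in this molecule. C4 is a ring methylene between S9 and C7, which bears the methyl group, and C1 bears both O3 and the nitrophenyl ring.

Reaction energies are differences between the separate, relaxed molecules of the two sides; the energies are electronic, in the gas phase; the geometries come from B3LYP-D3(BJ)/def2-SVP and stay the same at both levels. This step's reaction energy is -61.8 kcal/mol at B3LYP-D3(BJ)/def2-SVP and -49.6 kcal/mol at ωB97M-V/def2-TZVP, a shift of +12.2 kcal/mol. Among the 679 steps counted for this class, the same change of level shifts the reaction energy by +11.6 kcal/mol in the median, by +9.0 kcal/mol to +13.7 kcal/mol in eight of ten; among those counted, this step lies inside that span. With a further step of this class in hand, the reaction energy at ωB97M-V/def2-TZVP is estimated as the one at B3LYP-D3(BJ)/def2-SVP plus 11.6 kcal/mol; the margin is 2.6 kcal/mol, as far as that span reaches from the median; the margin tells how well the one level can stand in for the other in this class, not how accurate either is. Applied to this step, the rule turns -61.8 kcal/mol into -50.2 kcal/mol (plus 11.6 kcal/mol), against -49.6 kcal/mol at ωB97M-V/def2-TZVP; 0.6 kcal/mol apart, inside the margin.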